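A hydrogen has to hop from carbon to its neighbour oxygen: that, I gather, was what the forecaster thought on seeing the structures. I write the step down before I go on. The reactant is `C/N=C(\N)[CH:7]=[O:3]`. The product is `C/N=C(\N)[C-:7]=[OH+:3]`. I read the drawings myself. In the reactant C7 bears H7 and is double-bonded to O3. In the product the former H7 sits on O3, C7 carries a formal negative charge and O3 a formal positive one. So C7-H7 breaks and O3-H7 forms. The rest of the skeleton is drawn the same on both sides. The reacting atoms C7, O3 and H7 make a ring of three atoms at the transition state.

Now the forecast, told as a forecast. The forecaster reasoned that H7 would have to bridge a tight triangle with poor orbital overlap, so it expected a very high barrier. It thought of simple aldehydes as the reference for this kind of shift. The forecaster argued that the neighbouring amidine group should stabilise the carbene somewhat, and that this help should reach the transition state only modestly because H7 would still be tied up in the bridging position. It reasoned that conjugation of the carbene centre with the carbon-nitrogen double bond would give a further small lowering. The barrier was therefore expected somewhat below the reference of the simple aldehydes.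

On the look of the transition state, the forecaster reasoned that a strongly uphill step should have a product-like, late transition state. H7 was expected to be well removed from C7 and fairly close to O3. The forecaster thought that the tight triangle would keep both distances short. The breaking bond was expected to be stretched beyond its reactant length, and the forming bond was expected to stay longer than a finished hydroxyl bond.

That is all I take from the forecast. I turn to the calculation.

The energies at ωB97X-D3/def2-TZVP are electronic energies in the gas phase, each side as the set optimised it: the energies and the saddle point come from the data set of Grambow, Pattanaik and Green, which checked that the motion of the imaginary mode fits the bonds that change and reports no path followed down from the saddle point. Ours, at B3LYP-D3(BJ)/def2-SVP on the set's geometries, are the bond orders (Wiberg, IAO basis), the IAO charges and any energy named at that level.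

I begin with the geometry. I take the breaking bond. The optimised reactant has a C7-H7 distance of 1.10 Å in the reactant. The saddle point shows a C7-H7 distance of 1.26 Å at the transition state. The forecast of 1.26 Å for C7-H7 was exactly right, which counts as a hit.

Next the forming bond. At the saddle point I find an O3-H7 distance of 1.16 Å. About that length, the forecast of 1.18 Å for O3-H7 was 0.02 Å too long, which counts as a hit. For comparison I note an O3-H7 distance of 0.96 Å in the product.

Lengths are one thing, bond orders another. I want both changing bonds in the one picture at the saddle point. There I read C7-H7 with a bond order of 0.49 at the transition state and O3-H7 with a bond order of 0.36. The third side of the triangle comes as C7-O3 with a bond order of 1.70.

How far has each bond come? In shares of the change: C7-H7 has made 46% of its change in bond order, and O3-H7 has made 38% of its change in bond order. I also want a mean. On average the two forming and breaking bonds stand at 42% of their change in bond order. The same picture carries a synchronicity of 0.91 at the transition state. Where that places the saddle point: the blind forecast that the transition state would be late does not hold: the saddle point is central.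

A look at the charges, each atom in two pictures. For the hydrogen the computed values are a charge of 0.11 e on H7 in the reactant and a charge of 0.38 e on H7 at the transition state. For the carbon they are a charge of 0.25 e on C7 in the reactant and a charge of 0.02 e on C7 at the transition state. I leave it at these two atoms.

Now the energies. I take the two sides before the climb. Between reactant and product the data set has a reaction energy of 57.8 kcal/mol. For the way back it has a reverse barrier of 31.1 kcal/mol above the product. The forward climb comes out as a barrier of 88.8 kcal/mol above the reactant. On this height, the blind forecast of 76.0 kcal/mol for the barrier was 12.8 kcal/mol too low.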